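`ClC[C:3](CCl)=[O+:5][O-:6].CC[OH:8]`

The bonds that have to be made and broken here are C3-O8, O6-H8 and O8-H8, in `ClC[C:3](CCl)=[O+:5][O-:6].CC[OH:8]>>CC[O:8][C:3](CCl)(CCl)[O:5][OH:6]`.

The step drawn here, read from left to right, is an addition of the O-H bond of a single water or alcohol molecule across a carbonyl oxide, computed in the gas phase.

What are the two molecules on the left? One is the carbonyl oxide `ClC[C:3](CCl)=[O+:5][O-:6]`. C3 is double-bonded to O5, O5 bears the positive formal charge, and O6, single-bonded to O5, bears the negative one. The other is ethanol, `CC[OH:8]`, in which O8 carries an ethyl group and H8.

What stands on the right? One uncharged molecule, `CC[O:8][C:3](CCl)(CCl)[O:5][OH:6]`, with an ethoxy group and a hydroperoxy group on C3.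

Which bonds are new, and which are gone? C3-O8 forms and joins the alcohol oxygen to the central carbon of the carbonyl oxide. O8-H8 breaks, and H8 passes to the terminal oxygen, where O6-H8 forms. C3-O5 drops to a single bond.

What sits at the reacting carbon? C3 carries two chloromethyl groups and no hydrogen. It has three neighbours on the left and four on the right.

By reaction energy is meant the difference between the separate, relaxed molecules of the two sides; the two levels differ in how the energy is computed, not in the structures: the geometries are those of B3LYP-D3(BJ)/def2-SVP; all energies are electronic energies in the gas phase.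

The reaction energy of this step is -43.6 kcal/mol at B3LYP/def2-SVP, -49.7 kcal/mol at B3LYP-D3(BJ)/def2-SVP: a shift of -6.1 kcal/mol.

Over 124 counted steps of this class, the median shift is -4.9 kcal/mol and eight of ten fall between -6.9 kcal/mol and -2.9 kcal/mol; among those counted, this step lies inside that span.

Given a further step of the class, the class's rule gives that step's reaction energy at B3LYP-D3(BJ)/def2-SVP as the one at B3LYP/def2-SVP less 4.9 kcal/mol; 2.0 kcal/mol is the margin, that span's farthest reach from its median; such a margin covers the move from one level to the other and says nothing of the error left at the second.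

Worked on this step, -43.6 kcal/mol less 4.9 kcal/mol makes -48.5 kcal/mol, against -49.7 kcal/mol at B3LYP-D3(BJ)/def2-SVP, a gap of 1.2 kcal/mol, inside the margin; the rule aside, 6.1 kcal/mol separates the value at B3LYP/def2-SVP from the value at B3LYP-D3(BJ)/def2-SVP.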